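Seeing the two structures, the forecaster asked which end of the one molecule should meet which end of the other. The step, with its reacting atoms labelled, is `COC(=O)[N:5]=[N+:3]=[N-:1].C[C:9](C)=[CH:4]C(=O)C(F)(F)F>>COC(=O)[N:5]1[N:3]=[N:1][C:9](C)(C)[C@H:4]1C(=O)C(F)(F)F`. The step drawn here, read from left to right, is a 1,3-dipolar cycloaddition of an azide to an alkene. Partner A is `COC(=O)[N:5]=[N+:3]=[N-:1]`, which bears N1, N3 and N5, and partner B is `C[C:9](C)=[CH:4]C(=O)C(F)(F)F`, which bears C4 and C9. Read off the drawing, two bonds form, N5-C4 and N1-C9. The product holds a ring of five atoms: N5, N3, N1, C9 and C4. N5 carries the ester group, C9 carries two methyl groups, and C4 carries a ketone carbonyl that ends in a trifluoromethyl group.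

The forecaster mistook N1 for the nucleophilic end of the azide and N5 for the electrophilic end, whereas in an azide the substituted nitrogen is the nucleophilic end and the terminal nitrogen the electrophilic one. It reasoned that the ketone should draw electron density out of the double bond, leaving C9 as the electron-poor carbon and C4 as the relatively electron-rich one. It argued that charge transfer should therefore run through N1-C9 and bring that contact closer at the saddle point, while N5-C4 should stay longer. How high should the climb be? The two methyl groups on C9 should make the approach of N1 harder, and the ester group should leave only a moderate orbital match with partner B. The forecaster concluded that the barrier should lie somewhat above a value typical of an azide and an alkene. What should the saddle point look like? The forecaster pictured a central transition state. It judged that both forming bonds would remain distant from their final lengths.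

Each of these claims now needs a number. Is there one saddle point between the two ends of the path, or more? The optimised structure has a single imaginary frequency of 366i cm-1, and the path has a single stage.

How close do the atoms of each forming bond stand at the saddle point? At the nitrogen that bears the ester group, the structure has N5-C4 measuring 2.13 Å at the transition state. The forecast of 2.30 Å for N5-C4 is 0.17 Å longer than the calculated value. At the carbon with the two methyl groups, the structure has N1-C9 measuring 2.02 Å. The forecast of 2.15 Å for N1-C9 is 0.13 Å longer than the calculated value and counts as a hit. A length needs a yardstick, and the closed ring supplies it, with N5-C4 measuring 1.45 Å at the product end of the path and N1-C9 measuring 1.49 Å.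

A distance alone leaves open how much bond exists, so the bond orders come next. Here the bond orders are of Wiberg's kind, in the IAO basis and the charges are IAO charges, at B3LYP-D3(BJ)/def2-SVP. At the saddle point the two forming bonds carry a bond order of 0.33 for N5-C4 at the transition state and a bond order of 0.42 for N1-C9. Inside the two partners the same structure keeps a bond order of 1.36 for N5-N3, a bond order of 1.36 for C4-C9 and a bond order of 2.10 for N3-N1. How far does that go toward the whole change? N5-C4 stands at 34% of its change in bond order, and N1-C9 stands at 44% of its change in bond order. The two forming bonds have made 39% of their change in bond order on average. Where does that place the saddle point on the path? The blind forecast that the transition state would be central does not hold: the saddle point is early.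

Energies remain, and they need a stated footing: unless something else is named, barriers are counted from the complex of the two partners and given in electronic energy, in the gas phase, at PBE0-D3(BJ)/def2-TZVP//B3LYP-D3(BJ)/def2-SVP. What does the step deliver from end to end? The calculation gives a -17.2 kcal/mol reaction energy between the minima at the two ends of the path, in electronic energy at PBE0-D3(BJ)/def2-TZVP//B3LYP-D3(BJ)/def2-SVP in the gas phase. What does the climb cost each partner? The electronic distortion energy of partner A at B3LYP-D3(BJ)/def2-SVP in the gas phase, 27.2 kcal/mol, is larger than that of partner B, 11.9 kcal/mol. Set against those costs stands an electronic interaction energy of -23.9 kcal/mol between the two distorted partners at the transition state at B3LYP-D3(BJ)/def2-SVP in the gas phase. The 27.2 kcal/mol of electronic energy to distort partner A, the 11.9 kcal/mol of electronic energy to distort partner B and the electronic interaction energy of -23.9 kcal/mol between them add up to the barrier of 15.2 kcal/mol in electronic energy above the separated molecules at B3LYP-D3(BJ)/def2-SVP in the gas phase. The remaining question is the height from the complex, and there the calculation arrives at a 27.6 kcal/mol barrier above the complex of the two partners, in electronic energy at PBE0-D3(BJ)/def2-TZVP//B3LYP-D3(BJ)/def2-SVP in the gas phase. The blind forecast of 22.0 kcal/mol for the barrier in electronic energy above the complex of the two partners at PBE0-D3(BJ)/def2-TZVP//B3LYP-D3(BJ)/def2-SVP in the gas phase lies 5.6 kcal/mol under the calculated value.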